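Let us put the step on the board: `[CH:3]#[N+:5][CH2-:7].COC(=O)O[CH:1]=[CH2:8]>>COC(=O)O[C@H:1]1[CH2:7][N:5]=[CH:3][CH2:8]1`. On the left, C3 carries one hydrogen and a triple bond to N5, which has a positive formal charge. N5 also holds C7, a methylene end with a negative formal charge. On the alkene partner, C8 is a bare methylene end, and C1 carries one hydrogen and the oxygen of the methyl carbonate group. Two bonds form, C3-C8 and C7-C1, and C8-C1 drops to a single bond. The product is a five-membered ring that contains a carbon-nitrogen double bond and carries the methyl carbonate group.

As drawn, from left to right, this step is a 1,3-dipolar cycloaddition of a nitrile ylide to an alkene.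

Now to the saddle point between these two ends. How high is it? And when we say "the barrier", which number do we mean, given that one saddle point can be quoted in several kinds of energy?

We need a convention on the board: unless something else is named, barriers are counted from the separated molecules and given in electronic energy, in the gas phase, at ωB97M-V/def2-TZVP//B3LYP-D3(BJ)/def2-SVP. We begin with the bare electronic energy, where the calculation finds a barrier of 7.4 kcal/mol above the separated molecules, in electronic energy at ωB97M-V/def2-TZVP//B3LYP-D3(BJ)/def2-SVP in the gas phase. Next we bring in zero-point energy, which gives a barrier of 8.8 kcal/mol above the separated molecules, in electronic energy with zero-point energy at ωB97M-V/def2-TZVP//B3LYP-D3(BJ)/def2-SVP in the gas phase. We write enthalpy beneath it, as a barrier of 8.1 kcal/mol above the separated molecules, in enthalpy at ωB97M-V/def2-TZVP//B3LYP-D3(BJ)/def2-SVP in the gas phase.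

Free energy is the next column on the board, and there the saddle point has a barrier of 20.6 kcal/mol above the separated molecules, in free energy (harmonic, 1 atm) at ωB97M-V/def2-TZVP//B3LYP-D3(BJ)/def2-SVP in the gas phase. Written as a shift, the barrier, counted from the separated molecules, rises by 13.2 kcal/mol when free energy (harmonic, 1 atm) takes the place of electronic energy at B3LYP-D3(BJ)/def2-SVP in the gas phase.

Then come the low modes. In Grimme's treatment, each vibration's entropy lies between that of a harmonic oscillator and that of a free rotor, the softer the vibration the closer to the rotor, while zero-point energy and enthalpy stay harmonic. That treatment gives a barrier of 21.1 kcal/mol above the separated molecules, in free energy (low modes after Grimme, 1 atm) at ωB97M-V/def2-TZVP//B3LYP-D3(BJ)/def2-SVP in the gas phase.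

One more choice remains on the board: the standard state. With harmonic modes we write a barrier of 18.7 kcal/mol above the separated molecules, in free energy (harmonic, 1 M) at ωB97M-V/def2-TZVP//B3LYP-D3(BJ)/def2-SVP in the gas phase. With low modes after Grimme, the saddle point stands at a barrier of 19.2 kcal/mol above the separated molecules, in free energy (low modes after Grimme, 1 M) at ωB97M-V/def2-TZVP//B3LYP-D3(BJ)/def2-SVP in the gas phase.

Where does the step lead? The path ends with a reaction energy of -67.2 kcal/mol between the minima at the two ends of the path, in electronic energy at B3LYP-D3(BJ)/def2-SVP in the gas phase. The same two minima give a reaction energy of -75.2 kcal/mol between the minima at the two ends of the path, in electronic energy at ωB97M-V/def2-TZVP//B3LYP-D3(BJ)/def2-SVP in the gas phase.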